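In `[H]/N=C(N)/[C:1](C)=[C:7](\[NH2:4])[CH2:3]C` the reacting carbon C1 carries a methyl group and an amidine group, and it is joined by a double bond to C7. C7 in turn bears the amino nitrogen N4 and the methylene carbon C3, which is the inner end of an ethyl group. All four labelled atoms therefore sit next to one another.

What has to happen to reach `[H]/N=C(\N)[C:1](C)([C-:7]=[NH2+:4])[CH2:3]C`? The ethyl group changes its place. C3-C7 breaks and C3-C1 forms, so C3 moves from one carbon to its neighbour. In the product C1 has four single bonds: to the methyl group, to the amidine carbon, to C3 and to C7. C7 keeps only C1 and N4 as neighbours. It is drawn with a negative formal charge, and N4 with a positive one. As drawn, C7-C1 drops to a single bond and C7-N4 rises to a double bond.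

What does the saddle point look like? C3 is passed between two carbons that are themselves bonded, so C1, C3 and C7 close a ring of three reacting atoms there. The bond C7-N4 lies outside that ring.

Where do the structures come from? The saddle point and the minima on both sides were optimised at B3LYP-D3(BJ)/def2-SVP in the gas phase. Every other level was applied to those same structures as a single point. For the energies one convention is needed: what follows is electronic energy at B3LYP-D3(BJ)/def2-SVP in the gas phase wherever nothing else is named, with each barrier counted from the minimum at the reactant end of the path.

How much of the barrier rests on the dispersion term? Here at B3LYP-D3(BJ)/def2-SVP, in electronic energy, the D3(BJ) dispersion term moves the barrier, counted from the minimum at the reactant end of the path, by 0.5 kcal/mol, which counts as about the same.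

What does the change to another level do to the barrier of this ethyl shift? For the next level in the series, set against B3LYP-D3(BJ)/def2-SVP, M06-2X/def2-TZVP//B3LYP-D3(BJ)/def2-SVP moves the barrier, counted from the minimum at the reactant end of the path, by 0.9 kcal/mol, which counts as about the same, both in electronic energy in the gas phase.

And for the remaining level? There, set against B3LYP-D3(BJ)/def2-SVP, ωB97M-V/def2-TZVP//B3LYP-D3(BJ)/def2-SVP lowers the barrier, counted from the minimum at the reactant end of the path, by 1.7 kcal/mol, both in electronic energy in the gas phase.

How high, then, is the barrier itself at each of the four levels? In full, keeping the structures of the saddle point and of the minima on both sides as B3LYP-D3(BJ)/def2-SVP gave them, the barrier in electronic energy above the minimum at the reactant end of the path in the gas phase is 84.6 kcal/mol at B3LYP-D3(BJ)/def2-SVP, 85.1 kcal/mol at B3LYP/def2-SVP, 83.8 kcal/mol at M06-2X/def2-TZVP and 82.9 kcal/mol at ωB97M-V/def2-TZVP.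

What does the step cost between its two minima? At the geometry's own level the calculation yields a reaction energy in electronic energy between the minima at the two ends of the path at B3LYP-D3(BJ)/def2-SVP in the gas phase that comes to 43.5 kcal/mol. With the dispersion term left out there is a reaction energy in electronic energy between the minima at the two ends of the path at B3LYP/def2-SVP//B3LYP-D3(BJ)/def2-SVP in the gas phase that comes to 44.8 kcal/mol. The third level returns a reaction energy in electronic energy between the minima at the two ends of the path at M06-2X/def2-TZVP//B3LYP-D3(BJ)/def2-SVP in the gas phase that comes to 41.0 kcal/mol. The fourth level has a reaction energy in electronic energy between the minima at the two ends of the path at ωB97M-V/def2-TZVP//B3LYP-D3(BJ)/def2-SVP in the gas phase that comes to 38.9 kcal/mol.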